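Take the step `O=[CH:5][CH:9]1CCC1>>[H][H].O=[C:5]=[C:9]1CCC1`: which bonds have to be made and broken? H5-H9 has to form, while C5-H5 and C9-H9 have to break. Its class: steps of two public data sets, computed anew, in which bonds between the same elements form, break and change their order in the same pattern.

What are you looking at in the reactant? It is cyclobutanecarbaldehyde, an aldehyde group carried on a four-membered carbon ring. C5 is the aldehyde carbon: it bears the doubly bonded oxygen, the hydrogen H5 and a single bond to C9. C9 is a ring carbon: it bears C5, the hydrogen H9 and two ring methylene groups. The ring holds three methylene groups in all; two are bonded to C9, and the third is bonded to those two.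

Where do the two departing hydrogens stand? H5 stands on C5 and H9 stands on C9, on neighbouring carbons, and each of these carbons carries just that one hydrogen. There is no charge anywhere in the drawn structures, on either side of the arrow.

What comes out of the one molecule? Two molecules do. One is dihydrogen, made of H5 and H9. The other is a ketene: C5-C9 rises to a double bond, C5 now carries a double bond on each side and no hydrogen, and C9 carries no hydrogen and remains a member of the four-membered ring. The carbon-oxygen bond and the ring bonds are drawn alike on both sides of the arrow.

And the transition state? At the saddle point the reacting atoms H5, C5, C9 and H9 form a ring of four atoms.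

Geometries from B3LYP-D3(BJ)/def2-SVP; on them electronic energies in the gas phase, barriers from the minimum at the reactant end of the path. The barrier of this step: 80.8 kcal/mol at B3LYP/def2-SVP; 80.9 kcal/mol at B3LYP-D3(BJ)/def2-SVP; the move, +0.1 kcal/mol. The 89 steps of its class computed alike show -0.6 kcal/mol in the median for that change, eight of ten between -1.2 kcal/mol and -0.2 kcal/mol: this step lies over the upper end of that span. A next step of this class computed alike: its barrier at B3LYP/def2-SVP plus the class's median, give or take 0.6 kcal/mol, is what to expect at B3LYP-D3(BJ)/def2-SVP: it held in eight of ten or more of these steps. This step's own sum, 80.2 kcal/mol, misses its barrier at B3LYP-D3(BJ)/def2-SVP by 0.7 kcal/mol: more than the allowance; without the median added the miss is 0.1 kcal/mol; this step is itself among the 89 steps counted.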